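`CN(C)C[C:7](N)=[O:2].[H][H]`

C7, the carbonyl carbon of the amide, carries three groups as drawn: O2 by a double bond, an amino group with two hydrogens of its own, and a methylene group. That methylene group joins C7 to a dimethylamino nitrogen, which stands two bonds from C7. The partner molecule is dihydrogen, Ha-Hb, two atoms and one bond, with no substituent at all. The reaction as drawn is `CN(C)C[C:7](N)=[O:2].[H][H]>>CN(C)C[CH:7](N)[OH:2]`. In this step a carbon-hydrogen bond forms, a hydrogen-oxygen bond forms, a hydrogen-hydrogen bond breaks and a carbon-oxygen double bond becomes a single bond; the steps of its class, steps that start from two molecules, taken from a public data set and computed anew, all share this pattern of bonds between the same elements. Membership goes by the changing bonds and by which of them share an atom, not by what else the molecules bear; the largest member has 9 non-hydrogen atoms. Four bonds are involved, and all four lie among the atoms C7, O2, Ha and Hb. In the amide, neither C7 nor O2 bears a hydrogen. Ha-Hb breaks, and its two atoms end up on the two ends of the carbonyl group: Hb on carbon in the new bond C7-Hb, and Ha on oxygen in the new bond O2-Ha. C7-O2 drops to a single bond. At the saddle point C7, O2, Ha and Hb form a ring of four atoms, and C7 is the one atom of that ring to carry groups. In the product C7 bears four single bonds, one of them to its new hydrogen, and O2 is a hydroxyl oxygen. In this class two molecules meet at the saddle point; its barriers here are measured from the separated molecules, at B3LYP-D3(BJ)/def2-SVP, on that level's own geometries and harmonic frequencies, each gas ideal at 1 atm, 298.15 K. From electronic to Gibbs free energy a barrier adds three changes: zero-point energy, thermal enthalpy, and entropy times minus the temperature. The electronic barrier of this step, 66.0 kcal/mol, becomes 74.8 kcal/mol in free energy: the correction amounts to +8.8 kcal/mol. The entropy term alone comes to +8.8 kcal/mol: at the saddle point two molecules move as one unit, and free motion has turned into vibration. Among 44 steps of this class the correction runs from +8.0 kcal/mol to +10.2 kcal/mol in four cases of five, with +8.9 kcal/mol as its median; the step told here lies inside that range. To estimate a further step of this class, add 8.9 kcal/mol to its electronic barrier and expect to be within 1.3 kcal/mol, as for at least four in five counted steps. Checked on this step itself: 74.9 kcal/mol from the rule, 74.8 kcal/mol from the calculation, a distance of 0.1 kcal/mol, inside the margin.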